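`Cn1cc[n:8]c1.CCC[C@H:9](C)[Br:2]`

Start from the drawing. C9 carries four things as drawn: a hydrogen, a methyl group, a propyl chain and Br2. N8 sits in a five-membered ring of two nitrogens and three carbons. It has no substituent of its own, while the other ring nitrogen carries a methyl group. One ring carbon lies between the two nitrogens and is bonded to both.

The whole step: `Cn1cc[n:8]c1.CCC[C@H:9](C)[Br:2]>>CCC[C@@H:9](C)[n+:8]1ccn(C)c1.[Br-:2]`

The step drawn here, read from left to right, is a Menshutkin-type alkylation of an azine or azole at nitrogen by an alkyl halide.

Reading the two sides against each other, N8-C9 forms and C9-Br2 breaks. On the right, N8 carries a formal positive charge in the ring and Br2 stands alone as bromide with a formal negative charge.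

The forecaster pictured N8 attacking C9 from the side opposite Br2. It reasoned that such a displacement should run in one stage with a single transition state and no intermediate. It expected the neutral nucleophile and the ionic products to put the transition state at the centre of the path. It also expected C9-Br2 to change before N8-C9 since bromide should be a good leaving group. For the barrier, the forecaster reasoned that the methyl and propyl groups on C9 would make the backside approach harder and raise the height. It thought that a moderately strong neutral nitrogen nucleophile would have to push harder on that carbon. It argued that the polar medium would stabilise the charge separation, but that the transition state should still stand above the neutral reactant pair.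

Now the path. Unless the sentence names something else, read every energy as electronic energy at B3LYP-D3(BJ)/ma-def2-SVP (with p functions on hydrogen) in a conductor-like polarizable continuum model of acetonitrile and every barrier as measured from the complex of the two partners; the geometries were optimised in that medium too. Bond orders are Wiberg bond orders in the IAO basis and charges are IAO charges.

The two bonds to watch are N8-C9 and C9-Br2. 3% of the way along the stretch of the path in which the bonds change, the electronic energy at B3LYP-D3(BJ)/ma-def2-SVP (with p functions on hydrogen) in a conductor-like polarizable continuum model of acetonitrile lies 8.7 kcal/mol above the complex of the two partners; N8-C9 measures 2.80 Å (bond order 0.02), C9-Br2 measures 2.19 Å (0.80).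

Where does the transition state lie? The transition state comes at 41% of the stretch of the path in which the bonds change. Concerning its position, the blind forecast that the transition state would be central does not hold: judged by how far the bond changes have come at the transition state, 39% on average (under 40% early, over 60% late), the transition state is early; the per cent of the stretch says where it lies on the way, which is another measure.

Do N8-C9 and C9-Br2 change together or one after the other? The blind forecast that C9-Br2 would change before N8-C9 along the path holds: along the path C9-Br2 changes before N8-C9. C9-Br2 reaches half of its change at 37% of the stretch of the path in which the bonds change, and N8-C9 reaches half of its change at 63% of that stretch. At the transition state, N8-C9 is less advanced than C9-Br2. Regarding the shape of the path, the blind forecast that the path would run in one stage holds: along the path the bonds change in one stage.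

Back to N8-C9 and C9-Br2 at the saddle point. 41% of the way along the stretch of the path in which the bonds change, the electronic energy at B3LYP-D3(BJ)/ma-def2-SVP (with p functions on hydrogen) in a conductor-like polarizable continuum model of acetonitrile lies 16.2 kcal/mol above the complex of the two partners; N8-C9 measures 2.39 Å (bond order 0.20), C9-Br2 measures 2.63 Å (0.40).

Its height comes out as a 20.3 kcal/mol barrier at ωB97M-V/def2-TZVP//B3LYP-D3(BJ)/ma-def2-SVP (with p functions on hydrogen) in a conductor-like polarizable continuum model of acetonitrile, in electronic energy, above the complex of the two partners. Beside that stands a 16.2 kcal/mol barrier at B3LYP-D3(BJ)/ma-def2-SVP (with p functions on hydrogen) in a conductor-like polarizable continuum model of acetonitrile, in electronic energy, above the complex of the two partners. The blind forecast of 24.0 kcal/mol for the barrier in electronic energy above the complex of the two partners at B3LYP-D3(BJ)/ma-def2-SVP (with p functions on hydrogen) in a conductor-like polarizable continuum model of acetonitrile came out 7.8 kcal/mol too high.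

The point at 41% of the stretch of the path in which the bonds change is not the path's end: its energy stands 44.4 kcal/mol above the minimum at the product end of the path. The calculation gives a -28.2 kcal/mol reaction energy at B3LYP-D3(BJ)/ma-def2-SVP (with p functions on hydrogen) in a conductor-like polarizable continuum model of acetonitrile, in electronic energy, between the minima at the two ends of the path.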